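A: One look at `O=C(C)N([C@@H](C#CC[N:5](CC)CC)C)C(=O)C.C[CH2:8][Br:3]>>C(C#C[C@@H](C)N(C(C)=O)C(=O)C)[N+:5](CC)(CC)[CH2:8]C.[Br-:3]`, and the forecaster thought of the lone pair on N5.

B: What did it picture for that lone pair?

A: It pictured the pair attacking C8 from the back, with bromide leaving in a single concerted act.

B: The drawing shows a halide displacement at carbon by a tertiary amine. What did the forecaster make of the barrier?

A: The forecaster reasoned that two neutral partners would give an ammonium cation and a bromide anion. It argued that this separation of charge should push the barrier up.

B: And the groups on the two partners?

A: The forecaster expected contacts between the ethyl groups on nitrogen and the methyl on C8 to cost energy. It also expected the alkyne to pull electron density from nitrogen and add a small penalty.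

B: Did it expect anything to offset those costs?

A: The forecaster thought the imide carbonyl groups could offer some electrostatic relief. Weak contacts between the departing bromide and the hydrogens near nitrogen should help as well.

B: What shape did it give the transition state?

A: The forecaster pictured a late transition state with considerable charge developed. It expected C8-Br3 to be stretched past its normal length. It reasoned that N5-C8 should be fairly advanced, but that the contacts on nitrogen should keep it somewhat long.

B: Now the calculation. What is the barrier?

A: The source of energies and structures is OrbMol v2, which is a neural network potential. From here on, gas-phase free energy (1 atm, 298 K, low modes treated after Grimme) is meant, counted from the complex of both partners, except where stated. The step comes with a barrier of 28.3 kcal/mol. The blind forecast of 26.0 kcal/mol for the barrier proved 2.3 kcal/mol too low. The path was followed from a single starting conformer.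

B: What do the two bonds look like at the transition state?

A: GFN2-xTB provided the Wiberg bond orders and the charges. The saddle point carries an N5-C8 bond order of 0.31 at the saddle point alongside a C8-Br3 bond order of 0.54. By these bond orders, the transition state lies earlier than the forecaster pictured.

B: What about charge on the two partners?

A: The substrate has given up charge at the saddle point, and the bromoethane has taken up charge at the saddle point.

B: And the angle at C8?

A: The atoms N5, C8 and Br3 form an angle N5-C8-Br3 of 155° at the saddle.

B: Now the lengths, with the bond to bromine.

A: The reactant has C8-Br3 measuring 1.96 Å at the path's reactant end. The saddle point has C8-Br3 measuring 2.53 Å at the saddle. The forecast of 2.58 Å for C8-Br3 was 0.05 Å too long.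

B: And the new bond to nitrogen?

A: The product has an N5-C8 length of 1.53 Å in the path's last minimum. The optimised saddle point has N5-C8 of length 2.09 Å at the saddle point. The forecast of 2.02 Å for N5-C8 proved 0.07 Å too short. The potential was built to copy ωB97M-V with def2-TZVPD.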